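What happens, bond by bond, in the step `C[N+:5](=[CH2:4])[C-:7](C(F)(F)F)[C:3](C1CCCC1)=[O:1]>>C[N:5]1[CH2:4][O:1][C:3](C2CCCC2)=[C:7]1C(F)(F)F`?

As drawn, from left to right, this step is a ring closure of an acyl azomethine ylide to a 4-oxazoline.

Start with the groups on the atoms that react. N5 carries a formal positive charge and a methyl group, and a double bond joins it to C4, a methylene carbon with two hydrogens. A single bond joins N5 to C7, which carries a formal negative charge and bears a trifluoromethyl group. The third neighbour of C7 is C3, the carbonyl carbon of an acyl group; C3 holds a cyclopentyl group and a double bond to O1. Read along the open chain of the reactant, the atoms run C4, N5, C7, C3, O1, with the methylene carbon at one end and the carbonyl oxygen at the other. The new bond joins these two ends: C4-O1 forms, and this closes a ring of five atoms. N5-C4 drops to a single bond. C3-O1 also drops to a single bond, which leaves O1 as a ring oxygen between two carbons. C7-C3 rises to a double bond inside the ring, with the trifluoromethyl group on one of its carbons and the cyclopentyl group on the other. The product, drawn with neutral atoms throughout, carries no formal charge.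

Each barrier stands above the reactant at its lowest located minimum; the level is B3LYP-D3(BJ)/def2-SVP throughout, and the kind of energy is electronic; a solvent model enters by single points alone, on the geometries optimised in the gas phase. For this step a barrier of 5.1 kcal/mol in a conductor-like polarizable continuum model of acetonitrile stands beside one of 4.5 kcal/mol in the SMD (solvation model based on density) continuum model of acetonitrile; the shift with the change of model is -0.6 kcal/mol. Across the 55 steps counted in this class, a median shift of -0.5 kcal/mol is found, and a span of -0.7 kcal/mol to -0.4 kcal/mol for eight of ten; this step, itself counted, lies within that span. If a further step of this class is in question, to get the barrier in the SMD model of acetonitrile, take 0.5 kcal/mol off the one in the conductor-like model of acetonitrile; the margin that goes with the estimate is 0.2 kcal/mol, the span's greatest distance from the median; that margin is on the change of model alone. With this step's own numbers the rule reads 5.1 kcal/mol less 0.5 kcal/mol, or 4.6 kcal/mol, while the SMD model of acetonitrile gives 4.5 kcal/mol, so that 0.1 kcal/mol lies between the two, inside the margin; with nothing taken off the gap would be 0.6 kcal/mol.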